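`[CH2:9]=[N+:8]=[N-:2].Cc1ccc([C:3]#[C:5]C)cc1`

Let me work through this one bond at a time. Two bonds form, C9-C3 and N2-C5, and no bond breaks outright. I take the drawing as my starting point: `[CH2:9]=[N+:8]=[N-:2].Cc1ccc([C:3]#[C:5]C)cc1>>Cc1ccc([C:3]2=[C:5](C)[N:2]=[N:8][CH2:9]2)cc1`. The step drawn here, read from left to right, is a 1,3-dipolar cycloaddition of a diazo compound to an alkyne.

I read the left side now. The diazo compound is `[CH2:9]=[N+:8]=[N-:2]`. C9 is its methylene end and carries two hydrogens. C9 is double-bonded to N8. N8 carries the formal plus charge, and N2, the terminal nitrogen, carries the formal minus charge. The alkyne is `C[C:5]#[C:3]c1ccc(C)cc1`. C3 carries the benzene ring with its methyl group, and C5 carries a methyl group of its own. C3 and C5 share the triple bond.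

Now the right side, `C[C:5]1=[C:3](c2ccc(C)cc2)[CH2:9][N:8]=[N:2]1`. Each new bond joins one end of the diazo chain to one end of the alkyne. C9 goes to C3, the carbon with the benzene ring. N2 goes to C5, the carbon with the methyl group. The chain C9, N8, N2 gives three ring atoms, and C3 and C5 give two. That is a ring of five atoms in the drawn product. C9-N8 drops to a single bond. C3-C5 is drawn double on this side. N8-N2 is drawn double on both sides of the arrow.

That settles the drawing. Two things stay open for me: where the transition state lies and how high it stands. I fix my terms now. Unless something else is named, barriers are counted from the complex of the two partners and given in electronic energy, in the gas phase, at B3LYP-D3(BJ)/def2-SVP. The bond orders are of Wiberg's kind, in the IAO basis.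

Where does the transition state lie? 31% of the stretch of the path in which the bonds change lies before the transition state. I look at C9 and C3 there, then at N2 and C5. 31% of the way along the stretch of the path in which the bonds change, the electronic energy at B3LYP-D3(BJ)/def2-SVP in the gas phase lies 21.7 kcal/mol above the complex of the two partners; C9-C3 measures 2.25 Å (bond order 0.30), N2-C5 measures 2.31 Å (0.26).

How high is the barrier? The climb comes out as a barrier of 21.7 kcal/mol above the complex of the two partners, in electronic energy at B3LYP-D3(BJ)/def2-SVP in the gas phase. Beside it stands a barrier of 23.1 kcal/mol above the complex of the two partners, in electronic energy at ωB97M-V/def2-TZVP//B3LYP-D3(BJ)/def2-SVP in the gas phase.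

Is this transition state early or late? Early or late is judged here by the bond orders: on average the two forming bonds have come 26% of their way at the transition state (early under 40%, late over 60%), which makes it early; the place on the way, in per cent of the stretch, is a second measure. The path has a single stage.

I go on along the path and hold on to the same atoms: C9 and C3, then N2 and C5. 77% of the way along the stretch of the path in which the bonds change, the electronic energy at B3LYP-D3(BJ)/def2-SVP in the gas phase lies 14.0 kcal/mol below the complex of the two partners; C9-C3 measures 1.66 Å (bond order 0.90), N2-C5 measures 1.84 Å (0.79). The point at 77% of that stretch is not the path's end: its energy stands 34.2 kcal/mol above the minimum at the product end of the path. The step carries a -48.2 kcal/mol reaction energy between the minima at the two ends of the path, in electronic energy at B3LYP-D3(BJ)/def2-SVP in the gas phase.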